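Four atoms make up the ring in which the bonds change at the saddle point, and the reaction as drawn is `C[O:8][CH2:4][CH:9](C)[N:3](C)N>>C[O:8][CH:9](C)[CH2:4][N:3](C)N`. The class of this step gathers steps that start from one molecule, drawn from two public data sets and recomputed at one level, in each of which, as here, a carbon-nitrogen bond forms, a carbon-oxygen bond forms, a carbon-nitrogen bond breaks and a carbon-oxygen bond breaks. The sorting looks at the changing bonds and at which of them share an atom, at nothing beyond in the molecule; the members hold up to 9 non-hydrogen atoms.

The reactant, `C[O:8][CH2:4][CH:9](C)[N:3](C)N`, is a neutral hydrazine with a methoxy group at the end of its carbon chain. N3 carries three groups: a methyl group, a second nitrogen with two hydrogens on it, and the branched carbon C9. C9 bears one hydrogen and a methyl group, and it is joined to the methylene carbon C4. C4 has two hydrogens and carries O8, whose other partner is a methyl group. N3 and O8 therefore stand on neighbouring carbons. The ring at the saddle point runs C4, N3, C9, O8. At C4 the bond to oxygen, C4-O8, breaks, and a new bond to nitrogen, C4-N3, forms. At C9 the bond to nitrogen, C9-N3, breaks, and a new bond to oxygen, C9-O8, forms. The product, `C[O:8][CH:9](C)[CH2:4][N:3](C)N`, is an isomer of the reactant. What is new in it is the methylene carbon C4 bearing N3, with its methyl group and its second nitrogen, and the branched carbon C9 bearing the methoxy oxygen O8 beside its hydrogen and its methyl group.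

Measured from the minimum at the reactant end of the path, the two barriers share one level, B3LYP-D3(BJ)/def2-SVP, which also gave geometries and harmonic frequencies; the gas counts as ideal, 1 atm, 298.15 K; in this class one molecule passes through the saddle point. Three terms lead from the electronic barrier to the free energy of activation: zero-point energy, thermal enthalpy, and minus the temperature times the entropy, each as a change. In electronic energy the barrier is 81.4 kcal/mol, in free energy 77.3 kcal/mol: this step's correction comes to -4.1 kcal/mol. -0.4 kcal/mol is the entropy term by itself: translation and nearly all rotation of the single molecule carry through to the saddle point unchanged. 104 steps of the class are counted: their median correction is -4.1 kcal/mol, and four of five run from -5.5 kcal/mol to -2.4 kcal/mol; this step's correction lies inside that range. On a further step of the class take 4.1 kcal/mol off the electronic barrier and keep a margin of 1.7 kcal/mol: that held in at least four of five counted steps. 81.4 kcal/mol less 4.1 kcal/mol leaves 77.3 kcal/mol; computed: 77.3 kcal/mol; the gap, 0.0 kcal/mol, lies inside the margin.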